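Read the drawing first: `C1=C(C[N:9](Cc2cccnc2)C[C@@H]1O)C(=O)OC.[CH3:8][Cl:2]>>COC(=O)C1=C[C@@H](O)C[N@@+:9](Cc2cccnc2)([CH3:8])C1.[Cl-:2]`. N9 is a ring nitrogen with three carbon neighbours: two ring methylene carbons and the methylene that carries the pyridine ring. One ring methylene joins N9 to the carbon with the hydroxyl group, and the other joins it to the alkene carbon with the ester group. C8 is a methyl carbon whose fourth neighbour is Cl2. In the product N9 carries four carbons and a formal positive charge, and Cl2 stands alone as chloride. So N9-C8 forms and C8-Cl2 breaks.

As drawn, the step is a substitution of halide by a tertiary amine.

Anyone handed a figure called the barrier has three things to ask. How high is this saddle point? Which kind of energy stands behind the figure? From what is it counted?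

Before any number comes the convention: the measure is gas-phase electronic energy, from the separate molecules, if nothing else is said. Both energies and geometries were taken from a neural network potential, OrbMol v2. On that footing, the computation yields a barrier of 31.9 kcal/mol, in electronic energy, above the separate molecules. The path was traced from a single initial conformer.

Is bare electronic energy the kind to quote? What must be known next is how the figure changes once vibrations enter. The treatment of low modes after Grimme gives each vibration an entropy between that of a harmonic oscillator and that of a free rotor, closer to the rotor the softer the vibration, while zero-point energy and enthalpy stay harmonic. In free energy (low modes after Grimme, at 298 K and 1 atm), the barrier counted from the isolated molecules is 13.1 kcal/mol higher than in electronic energy. The same saddle point then carries a barrier of 45.0 kcal/mol, in free energy, above the separated molecules.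

That leaves the third question. Must the count belong to the two molecules held apart? Taking the two in contact instead, the saddle point has a barrier of 36.1 kcal/mol, in electronic energy, above the partners' complex. Counting from the partners' complex instead of the isolated molecules adds 4.2 kcal/mol to the electronic barrier. Its free-energy counterpart is a barrier of 38.5 kcal/mol, in free energy, above the partners' complex. The potential was built to copy ωB97M-V/def2-TZVPD.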